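On seeing `COC(=O)[N:7]=[N+:9]=[N-:2].C1COC(C[C:8]#[CH:5])O1>>COC(=O)[n:7]1[n:9][n:2][cH:5][c:8]1CC1OCCO1`, the forecaster thought of one transition state that closes the new ring. As drawn, from left to right, this step is a 1,3-dipolar cycloaddition of an azide to an alkyne. Partner A is `COC(=O)[N:7]=[N+:9]=[N-:2]`, which bears N2, N7 and N9, and partner B is `[CH:5]#[C:8]CC1OCCO1`, which bears C5 and C8. The azide chain of partner A runs N7, N9, N2, with the ester group on N7. In partner B the triple bond joins C8 to C5; C5 carries the terminal hydrogen, and C8 carries a methylene group leading to a ring with two oxygen atoms. N2-C5 and N7-C8 are the two bonds that form, and the product ring holds N7, N9, N2, C5 and C8.

The forecaster reasoned that the ester group on N7 would draw electron density from the azide and lower its empty orbital. It reasoned that the chain on partner B would stay electronically innocent, so the main orbital interaction should run from alkyne to azide. The step should still be demanding, since the alkyne would have to bend and the azide would have to fold. The forecaster concluded that these demands would decide the height of the barrier above the complex of the two partners. C5 was expected to be the more accessible end of the alkyne and to carry the larger coefficient for donation. N2 was expected to be the more open end of the azide. The forecaster reasoned that N2-C5 should be the more advanced bond, and that N7-C8 should trail because of the ester group on N7 and the chain on C8. The forecaster judged that both lengths should stay short of formed bonds yet clear of separated partners. It reasoned that the stabilisation of the product would appear only once both bonds closed, so the transition state should be central.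

Turning to the calculation, the path runs in one stage, through a transition state with a single imaginary frequency of 399i cm-1. The optimised structure has N7-C8 measuring 2.25 Å at the transition state. The forecast of 2.30 Å for N7-C8 was 0.05 Å too long, which counts as a hit. The same structure has N2-C5 measuring 2.11 Å. The forecast of 2.15 Å for N2-C5 was 0.04 Å too long, which counts as a hit. The product has N7-C8 measuring 1.38 Å at the product end of the path and N2-C5 measuring 1.37 Å. The motion across the saddle divides between the two new bonds: N7-C8 makes up 30% of the stretching of the two forming bonds in the imaginary mode, and N2-C5 makes up 70% of the stretching of the two forming bonds in the imaginary mode.

For the energies, unless the sentence names something else, read every energy as enthalpy at ωB97M-V/def2-TZVP on geometries from B3LYP-D3(BJ)/def2-SVP in the gas phase and every barrier as measured from the complex of the two partners. The whole path has a reaction energy of -59.1 kcal/mol in enthalpy between the minima at the two ends of the path at ωB97M-V/def2-TZVP//B3LYP-D3(BJ)/def2-SVP in the gas phase. On the way to the transition state, the electronic distortion energy of partner A at B3LYP-D3(BJ)/def2-SVP in the gas phase, 22.3 kcal/mol, is larger than that of partner B, 8.9 kcal/mol. Against this stands an electronic interaction energy of -20.3 kcal/mol between the two distorted partners at the transition state at B3LYP-D3(BJ)/def2-SVP in the gas phase. The separated molecules face a barrier that comes to 10.8 kcal/mol in electronic energy above the separated molecules at B3LYP-D3(BJ)/def2-SVP in the gas phase. Counted from the complex, the enthalpy profile shows a barrier that comes to 24.5 kcal/mol in enthalpy above the complex of the two partners at ωB97M-V/def2-TZVP//B3LYP-D3(BJ)/def2-SVP in the gas phase. The blind forecast of 24.0 kcal/mol for the barrier in enthalpy above the complex of the two partners at ωB97M-V/def2-TZVP//B3LYP-D3(BJ)/def2-SVP in the gas phase was 0.5 kcal/mol too low, which counts as a hit.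

For the extent of bonding, the charges are IAO charges and the bond orders are of Wiberg's kind, in the IAO basis, at B3LYP-D3(BJ)/def2-SVP. The transition state carries an N7-C8 bond order of 0.24 at the transition state and an N2-C5 bond order of 0.33. Within the partners it carries an N9-N2 bond order of 2.16 and a C8-C5 bond order of 2.52. Across the new bonds, partner A has taken up 0.09 e of charge at the transition state, and partner B has given up 0.09 e of charge at the transition state. Measured against the product, N7-C8 has covered 20% of the way to its product bond order at the transition state, and N2-C5 has covered 26% of the way to its product bond order. On average the two forming bonds stand at 23% of their change in bond order. The blind forecast that the transition state would be central does not hold: the transition state is early.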